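The bonds to be made and broken can be read off the reaction itself, `C[NH:4][C:2](=[O:6])/[C:1](O)=[CH:8]\O>>C[NH:4][CH:8](O)[C:1](O)=[C:2]=[O:6]`: N4-C8 forms and N4-C2 breaks. Steps of two public data sets, computed anew, with the same pattern of forming, breaking and order-changing bonds between the same elements make up its class.

The reactant is an open-chain amide with a backbone of three carbons. C2 is the amide carbon: it carries the carbonyl oxygen O6, the nitrogen N4 and the chain carbon C1. N4 bears one hydrogen and a methyl group. C1 carries a hydroxyl group and is double-bonded to C8. C8 carries a hydroxyl group of its own and one hydrogen, which makes this end of the molecule an enediol attached to the amide carbon. Both molecules are neutral, with no formal charge on any atom, and they are isomers: one molecule goes to one molecule, and nothing is added or lost.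

The methylamino group is what changes place. N4 leaves C2 and ends on C8, the carbon at the other end of the chain, with C1 lying between the two. C1-C8 drops to a single bond, and C2-C1 rises to a double bond. The three carbons stay linked in the same order, C2 to C1 to C8. No hydrogen changes its atom in the drawn structures, and both hydroxyl groups stay on the carbons that held them.

What is new in the product is a ketene: C2 now bears O6 and C1 by double bonds and carries no nitrogen. C8 is now a saturated carbon bearing N4, a hydroxyl group, a hydrogen and C1, a hemiaminal centre. At the saddle point four of the five labelled atoms form a ring, and C2-O6, a bond that is drawn double on both sides and changes only in its computed order, lies outside it.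

Gas phase, electronic energies, barriers from the minimum at the reactant end of the path; the geometries come from B3LYP-D3(BJ)/def2-SVP. -1.8 kcal/mol: by so much this step's barrier moves from M06-2X/def2-TZVP, 63.3 kcal/mol, to ωB97M-V/def2-TZVP, 61.5 kcal/mol. Over 181 steps of the class, computed alike, that change has a median of -1.5 kcal/mol; its middle eight tenths run from -2.2 kcal/mol to -0.9 kcal/mol: this step lies inside that span. In eight of ten or more of these steps the class's median, added to the barrier at M06-2X/def2-TZVP, gave the barrier at ωB97M-V/def2-TZVP to within 0.7 kcal/mol: on a next step of the class computed alike allow for that much. On this step itself 63.3 kcal/mol with the median added gives 61.8 kcal/mol, 0.3 kcal/mol from the 61.5 kcal/mol at ωB97M-V/def2-TZVP: within that allowance; taken as it is, the barrier at M06-2X/def2-TZVP misses that at ωB97M-V/def2-TZVP by 1.8 kcal/mol; this step is itself among the 181 steps counted.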